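In `N#CC[C:9]#[N+:8][S-:6]` the cyanomethyl group sits on C9, C9 is triple-bonded to N8, and N8 is bonded to S6. N8 carries a formal positive charge and S6 a formal negative charge. In `CC(=O)O[CH:5]=[C:1](C)C` the double bond joins C5, which bears the acetoxy group and one hydrogen, to C1, which bears two methyl groups. The chain ends C9 and S6 can attach to these two alkene carbons in two ways. The methyl-bearing carbon at sulfur path forms C9-C5 and S6-C1: `N#CC[C:9]#[N+:8][S-:6].CC(=O)O[CH:5]=[C:1](C)C>>CC(=O)O[C@@H:5]1[C:9](CC#N)=[N:8][S:6][C:1]1(C)C`. The methyl-bearing carbon at carbon path forms C9-C1 and S6-C5: `N#CC[C:9]#[N+:8][S-:6].CC(=O)O[CH:5]=[C:1](C)C>>CC(=O)O[C@@H:5]1[S:6][N:8]=[C:9](CC#N)[C:1]1(C)C`. On each path C5-C1 drops to a single bond. C9-N8 is drawn triple in the starting structure and double in the product. Either way the product holds a five-membered ring with sulfur and nitrogen side by side.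

The forecaster thought that the filled orbital of the alkene would meet the empty orbital of the dipole. The forecaster reasoned that the oxygen of the acetoxy group would push density onto C1 and that C1 would be the nucleophilic end. It reasoned that the empty orbital of the dipole would sit mainly on C9 and that S6 would be the softer end. The forecaster argued that this electronic match would pair C1 with C9 and S6 with C5. Two methyl groups on C1 meeting the cyanomethyl group on C9 should cost something, but the forecaster judged that this cost would soften the preference and leave its direction unchanged. The forecaster expected that the methyl-bearing carbon at carbon path would have the lower barrier and that a definite gap would separate the two paths.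

What follows is electronic energy at ωB97M-V/def2-TZVP on geometries from B3LYP-D3(BJ)/def2-SVP in the gas phase wherever nothing else is named, with each barrier counted from the separated molecules. The blind forecast that the methyl-bearing carbon at carbon path would have the lower barrier does not hold: the barrier in electronic energy above the separated molecules at ωB97M-V/def2-TZVP//B3LYP-D3(BJ)/def2-SVP in the gas phase on the methyl-bearing carbon at sulfur path, 7.6 kcal/mol, is lower than that on the methyl-bearing carbon at carbon path, 9.2 kcal/mol. On the size of the gap, the blind forecast of 3.0 kcal/mol for the gap by which the methyl-bearing carbon at carbon path would lie below the other, both barriers taken in electronic energy above the separated molecules at ωB97M-V/def2-TZVP//B3LYP-D3(BJ)/def2-SVP in the gas phase, came out 4.6 kcal/mol too large.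

Each path can now be followed to its saddle point. The optimised structure of one has C9-C5 at 2.23 Å and S6-C1 at 2.83 Å at the transition state of the methyl-bearing carbon at sulfur path. Its rival has C9-C1 at 2.27 Å and S6-C5 at 2.83 Å at the transition state of the methyl-bearing carbon at carbon path. The transition state is early in both paths. The methyl-bearing carbon at sulfur path is favoured over the methyl-bearing carbon at carbon path, of the paths computed: the barrier in electronic energy above the separated molecules at ωB97M-V/def2-TZVP//B3LYP-D3(BJ)/def2-SVP in the gas phase of the methyl-bearing carbon at carbon path lies 1.6 kcal/mol above that of the methyl-bearing carbon at sulfur path.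

What sets the two saddle points apart can be asked of the atoms. The charges are IAO charges and the bond orders are of Wiberg's kind, in the IAO basis, at B3LYP-D3(BJ)/def2-SVP. For the two atoms of the chain, the two paths are about the same in the charge on C9 and the charge on S6, all at the transition state. The alkene part is where the two orientations can be told apart. One saddle point carries C5 with a charge of -0.01 e at the transition state of the methyl-bearing carbon at sulfur path and C1 with a charge of 0.04 e. The other carries C1 with a charge of -0.02 e at the transition state of the methyl-bearing carbon at carbon path and C5 with a charge of 0.05 e.

The two ring products remain to be compared. On that side of the reaction, the reaction energy in electronic energy between the separate, relaxed molecules of the two sides at ωB97M-V/def2-TZVP//B3LYP-D3(BJ)/def2-SVP in the gas phase on the methyl-bearing carbon at sulfur path, -58.4 kcal/mol, and that on the methyl-bearing carbon at carbon path, -58.9 kcal/mol, are about the same. The same two saddle points also carry a second pair of energies: the barrier in electronic energy above the separated molecules at B3LYP-D3(BJ)/def2-SVP in the gas phase on the methyl-bearing carbon at sulfur path, 1.6 kcal/mol, is lower than that on the methyl-bearing carbon at carbon path, 3.9 kcal/mol.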